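What could the forecaster see? It had the drawn structures and the bonds that change, and it had no number of the calculation. The drawing is this: `c12cc(ccc1c(cc(O[c:4]1c(cc[cH:5][cH:9]1)OCCn1ccc([nH]c1=O)=O)c2Cl)C)C#N.F[C:2](F)F>>C(OC1[C:4](Oc2cc(C)c3c(cc(C#N)cc3)c2Cl)[C@H:9]([CH:5]=CC=1)[C:2](F)(F)F)Cn1c(=O)[nH]c(cc1)=O`. In kind, the step is an attack of a small carbon radical on a ring carbon of a six-membered aromatic ring. In the substrate the ring carries an oxygen on C4 and a second oxygen on the neighbouring ring carbon, while C9, next to C4, bears only hydrogen. C9-C2 forms. In the product C9 bears the trifluoromethyl group and a hydrogen, and C4-C9 and C9-C5 are drawn as single bonds.

What can be argued from that alone? The forecaster judged the trifluoromethyl radical to be reactive and strongly electrophilic. It reasoned that the two oxygen substituents should make the ring fairly electron-rich. The forecaster expected attack at C9 to place spin on C4, where the oxygen lone pair should give a real but limited benefit. The forecaster expected a clearly exothermic step with an early transition state. The forecaster assumed that polar charge transfer from the ring to the radical would lower the electronic barrier. Bringing two species together in the gas phase should cost translational and rotational entropy, the main term in the forecaster's estimate. The forecaster concluded that the free energy barrier would be almost entirely entropic in origin. The forecaster argued that an early transition state would mean a C9-C2 distance well beyond the length of the final bond.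

All of that is argument, and numbers have to test it. For the energies, barriers start from the separate molecules, as gas-phase free energy (298 K, 1 atm, low modes treated after Grimme). A neural network potential named OrbMol v2 produced energies and coordinates.

How do the two sides of the step compare? The computation gives a -7.8 kcal/mol reaction energy, between the separated, relaxed molecules of both sides. That figure says nothing yet about the climb, so the height of the saddle point has to be asked for separately. The step has a 15.6 kcal/mol barrier. The blind forecast of 10.0 kcal/mol for the barrier lies 5.6 kcal/mol under the calculated value. The path was followed from one initial conformer.

Next, what has to be known about the geometry? The ring bonds at the attacked carbon come first. The calculation returns a C4-C9 length of 1.38 Å at the start of the path, C4-C9 measuring 1.40 Å in the transition structure and C4-C9 measuring 1.49 Å at the path's product end. Beside these stand C9-C5 measuring 1.39 Å at the reactant end, C9-C5 measuring 1.42 Å at the saddle and C9-C5 measuring 1.50 Å at the product end.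

That leaves the new bond itself, the one distance the forecaster committed to. The optimised structures give C9-C2 of length 1.54 Å at the path's product end and C9-C2 measuring 2.17 Å in the transition state. The forecast of 2.30 Å for C9-C2 is 0.13 Å longer than the calculated value. The potential imitates ωB97M-V in def2-TZVPD. A shift fitted to DFT on similar steps raised the energy of the separated reactants by four tenths of a kcal/mol.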